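Two new bonds have to be made in `O=C(c1ccc([C:2]#[N+:3][S-:8])cc1)C(F)(F)F.C[CH:5]=[CH2:4]>>C[C@@H:5]1[S:8][N:3]=[C:2](c2ccc(C(=O)C(F)(F)F)cc2)[CH2:4]1`: C2-C4 and S8-C5. C2-N3 is drawn as a triple bond in the reactant and as a double bond in the product, and C4-C5 drops to a single bond. In `O=C(c1ccc([C:2]#[N+:3][S-:8])cc1)C(F)(F)F`, N3 is drawn with a formal positive charge and S8 with a formal negative charge. C2 is bonded to a benzene ring, and the para position of that ring holds the trifluoroacetyl group. In `[CH2:4]=[CH:5]C`, C5 bears the methyl group and C4 is the methylene end. The chain C2-N3-S8 has two termini, and the alkene offers two carbons, so a ring closes. The product `C[C@H]1CC(c2ccc(C(=O)C(F)(F)F)cc2)=NS1` holds a five-membered ring with sulfur and nitrogen next to each other and a methyl group on the ring carbon beside sulfur.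

As drawn, from left to right, this step is a 1,3-dipolar cycloaddition of a nitrile sulfide to an alkene.

How high is the saddle point between these structures, and how does that figure depend on the way it is evaluated? One saddle point can be quoted with several numbers, all of them correct, so the convention has to be stated. Energies are given in electronic energy at ωB97M-V/def2-TZVP//B3LYP-D3(BJ)/def2-SVP in the gas phase, unless something else is named, and a barrier is counted from the separated molecules. The calculation finds for this saddle point a barrier in electronic energy above the separated molecules at ωB97M-V/def2-TZVP//B3LYP-D3(BJ)/def2-SVP in the gas phase that comes to 8.7 kcal/mol.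

What becomes of that number when the structures stay as they are and only the method for the energy changes? Side by side, on the geometries optimised at B3LYP-D3(BJ)/def2-SVP, the saddle point's and those of the minima on both sides, the barrier in electronic energy above the separated molecules in the gas phase comes to 4.2 kcal/mol at B3LYP-D3(BJ)/def2-SVP, 11.9 kcal/mol at B3LYP/6-31G(d), 10.1 kcal/mol at ωB97X-D/def2-TZVP and 8.7 kcal/mol at ωB97M-V/def2-TZVP. The level used for the optimisation serves as the reference for the next two comparisons. Set against B3LYP-D3(BJ)/def2-SVP, B3LYP/6-31G(d)//B3LYP-D3(BJ)/def2-SVP raises the barrier, counted from the separated molecules, by 7.6 kcal/mol, both in electronic energy in the gas phase. The second comparison concerns a different method with a larger basis set. Set against B3LYP-D3(BJ)/def2-SVP, ωB97X-D/def2-TZVP//B3LYP-D3(BJ)/def2-SVP raises the barrier, counted from the separated molecules, by 5.9 kcal/mol, both in electronic energy in the gas phase.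

What does a continuum around the molecules do to the barrier? Going from the gas phase to a conductor-like polarizable continuum model of acetonitrile at B3LYP-D3(BJ)/def2-SVP, in electronic energy, raises the barrier, counted from the separated molecules, by 2.0 kcal/mol. Next, going from the gas phase to the SMD (solvation model based on density) continuum model of acetonitrile at B3LYP-D3(BJ)/def2-SVP, in electronic energy, raises the barrier, counted from the separated molecules, by 2.2 kcal/mol. Finally, going from the gas phase to the SMD (solvation model based on density) continuum model of toluene at B3LYP-D3(BJ)/def2-SVP, in electronic energy, raises the barrier, counted from the separated molecules, by 1.7 kcal/mol.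

Where does the step lead once both new bonds stand and the ring is closed? The step has a -40.2 kcal/mol reaction energy in electronic energy between the minima at the two ends of the path at B3LYP-D3(BJ)/def2-SVP in the gas phase. The path ends with a -49.9 kcal/mol reaction energy in electronic energy between the minima at the two ends of the path at ωB97M-V/def2-TZVP//B3LYP-D3(BJ)/def2-SVP in the gas phase.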